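Which bonds have to be made and broken, label by label, in `C[O:5][CH2:6][N:3]=[C:9]=N>>[H]/N=[C:9](/[N:3]=[CH2:6])[O:5]C`? Sorted by what happens to the bonds, this step stands with steps that start from one molecule, from a public data set, recomputed at one level, in which likewise a carbon-oxygen bond forms, a carbon-oxygen bond breaks, a carbon-nitrogen single bond becomes a double bond and a carbon-nitrogen double bond becomes a single bond. In the steps of one class the same bonds change and the same ones share an atom; the members have at most 9 non-hydrogen atoms.

Start with the molecule on the left. What is it? It is a carbodiimide: the central carbon C9 carries two cumulated double bonds, one to N3 and one to a terminal nitrogen that bears a hydrogen. What hangs on N3? N3 bears the methylene carbon C6, and C6 is joined to O5, whose other partner is a methyl group. You are looking at a methoxymethyl group on one nitrogen of the carbodiimide. How many atoms do you need to watch? Four: O5, C6, N3 and C9. Now take the changes one at a time. What happens at the oxygen? O5-C9 forms and C6-O5 breaks, and the methoxy group changes its carbon, from C6 to C9. What happens along the carbon-nitrogen chain? N3-C9 drops to a single bond, and C6-N3 rises to a double bond. One molecule goes in and one molecule comes out. At the saddle point, O5, C6, N3 and C9 form a ring of four atoms. What is new in the product? C9 now bears the methoxy group, and N3 now bears C6 as a methylene end.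

The two barriers told here count from the minimum at the reactant end of the path; in this class one molecule passes through the saddle point; all at B3LYP-D3(BJ)/def2-SVP, geometries and harmonic frequencies too, as an ideal gas at 298.15 K and 1 atm. From electronic to Gibbs free energy a barrier adds three changes: zero-point energy, thermal enthalpy, and entropy times minus the temperature. In free energy the barrier of this step reads 52.1 kcal/mol, in electronic energy 53.5 kcal/mol: they differ by the correction, -1.4 kcal/mol. The class is counted over 66 steps: their median correction is -1.5 kcal/mol, and four in five of them fall between -2.9 kcal/mol and -0.5 kcal/mol; the step told here lies inside that range. For a further step of the class: its electronic barrier less 1.5 kcal/mol, margin 1.4 kcal/mol: enough in at least four of five counted steps. For this step the median correction gives 52.0 kcal/mol, the computed barrier 52.1 kcal/mol: a gap of 0.1 kcal/mol, inside the margin.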